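Let us put the reaction on the board: `C=[C:3](C)[CH2:6][CH:5](O)[C:9](C)=O>>O[CH:5]=[CH2:6].C=[C:3](C)[C:9](C)=O`. The forecaster pictured a four-center fragmentation, with C9 migrating from C5 onto C3. We can read the rest off the drawing at our leisure. C5 bears the hydroxyl group, C9 is the carbonyl carbon with its methyl group, and C3 bears a methyl group and a double bond to a methylene end. C9-C3 forms, C5-C9 and C6-C3 break, and C5-C6 rises to a double bond. No hydrogen moves, and the reacting atoms form a ring of four atoms at the transition state.

Now let us follow the forecaster's thinking on the height of the barrier. The forecaster judged such a four-center path awkward in both its electronics and its geometry. It thought three features should soften the barrier somewhat. The hydroxyl group on C5 should stabilize the emerging double bond between C5 and C6. The carbonyl on C9 should let that carbon carry partial charge or radical character. The methyl groups on C3 and C9 should stabilize developing electron deficiency. The forecaster concluded that the awkwardness should still outweigh these softening features.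

What about the lengths? The forecaster reasoned that both breaking bonds should be well stretched, since the new bond would have to be substantially formed before either old bond was lost. It expected C5-C9 to be slightly the shorter of the two, since enol formation and the oxygen lone pair should assist its rupture. It expected a little more stretch in C6-C3, which would be losing an allylic-type carbon. The forecaster pictured all three bonds roughly midway through their change, with the energy profile steep on both sides of a high maximum. It concluded that the transition state should be central.

Now we turn to the calculation, and we begin by fixing our convention: unless something else is named, an energy here is an electronic energy at M06-2X/def2-TZVP on geometries from B3LYP-D3(BJ)/def2-SVP in the gas phase, and a barrier is counted from the minimum at the reactant end of the path. The saddle point carries a single imaginary frequency of 870i cm-1, and the path has a single stage. How high is it? The calculation gives a barrier in electronic energy above the minimum at the reactant end of the path at M06-2X/def2-TZVP//B3LYP-D3(BJ)/def2-SVP in the gas phase that comes to 89.6 kcal/mol. The blind forecast of 66.0 kcal/mol for the barrier in electronic energy above the minimum at the reactant end of the path at M06-2X/def2-TZVP//B3LYP-D3(BJ)/def2-SVP in the gas phase came out 23.6 kcal/mol too low. The far end of the path comes with a 17.2 kcal/mol reaction energy in electronic energy between the minima at the two ends of the path at M06-2X/def2-TZVP//B3LYP-D3(BJ)/def2-SVP in the gas phase.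

Next we look at the bonds that break. The calculation has C5-C9 at 1.53 Å at the reactant end of the path and C5-C9 at 1.71 Å at the transition state. The forecast of 2.15 Å for C5-C9 came out 0.44 Å too long. On the other side of the ring, the computed path has C6-C3 at 1.51 Å at the reactant end of the path and C6-C3 at 2.01 Å at the transition state. The forecast of 2.25 Å for C6-C3 came out 0.24 Å too long. For the bond that forms, the optimised structures have C9-C3 at 1.69 Å and C9-C3 at 1.50 Å at the product end of the path.

How far has each bond come at the saddle point? Before we answer, one convention for the board: charges are IAO charges and bond orders are Wiberg bond orders in the IAO basis, at B3LYP-D3(BJ)/def2-SVP. The saddle point has a bond order of 0.72 for C9-C3 at the transition state, a bond order of 0.68 for C5-C9 and a bond order of 0.41 for C6-C3. Beside these stands a bond order of 1.12 for C5-C6. In terms of progress, C9-C3 has made 70% of its change in bond order, and C6-C3 has made 60% of its change in bond order. C5-C9 has made 29% of its change in bond order. The bonds are thus less evenly advanced than the forecaster pictured, with C9-C3 past midway and C5-C9 short of it. The three forming and breaking bonds have made 53% of their change in bond order on average. The blind forecast that the transition state would be central holds: the saddle point is central.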